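`COc1cccc[n:5]1.C[C:1](=[O:7])[O:9][OH:8]`

The methoxypyridine has a ring of six atoms with N5 as its one nitrogen; N5 has two ring carbons as neighbours, and one of them carries the methoxy group through its oxygen, while the other carries a hydrogen. In peracetic acid, the carbon C1 carries a methyl group, the double-bonded oxygen O7 and the single-bonded oxygen O9; O9 is joined in turn to O8, and O8 bears H8. The step as drawn is `COc1cccc[n:5]1.C[C:1](=[O:7])[O:9][OH:8]>>COc1cccc[n+:5]1[O-:8].C[C:1]([OH:7])=[O:9]`. As drawn, from left to right, this step is an oxidation of a pyridine at nitrogen to its N-oxide by a peracid. On the right stand the oxidised ring `COc1cccc[n+:5]1[O-:8]` and acetic acid `C[C:1](=[O:9])[OH:7]`. O8 passes from O9 to N5: O8-O9 breaks and N5-O8 is the new bond. N5 is drawn with a formal plus charge on the product side, and O8 with a formal minus charge. H8 passes from O8 to O7: O8-H8 breaks and H8-O7 forms. C1-O7 drops to a single bond, and O9-C1 rises to a double bond. O8 ends with N5 as its one neighbour, and O9 ends with C1 as its one neighbour. All energies are electronic energies in the gas phase; a reaction energy is the difference between the separate, relaxed molecules of the two sides; the geometries come from B3LYP-D3(BJ)/def2-SVP and stay the same at both levels. This step's reaction energy reads -16.3 kcal/mol at B3LYP-D3(BJ)/def2-SVP and -15.5 kcal/mol at B3LYP-D3(BJ)/def2-TZVP: the reaction energy shifts by +0.8 kcal/mol. Within the class, over 58 counted steps, the shift has its median at +0.9 kcal/mol; +0.8 kcal/mol to +1.5 kcal/mol holds eight of ten; among those counted, this step lies at the lower end of that span. Given a further step of the class, the reaction energy at B3LYP-D3(BJ)/def2-TZVP is estimated as the one at B3LYP-D3(BJ)/def2-SVP plus 0.9 kcal/mol; the margin is 0.6 kcal/mol, as far as that span reaches from the median; that margin is on the change of level alone. Applied to this step, the rule turns -16.3 kcal/mol into -15.4 kcal/mol (plus 0.9 kcal/mol); at B3LYP-D3(BJ)/def2-TZVP the calculation gives -15.5 kcal/mol; 0.1 kcal/mol apart, inside the margin.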